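In `CC(=O)OCc1cccc[n:2]1.C[C:4](=[O:7])[O:5][OH:1]>>CC(=O)OCc1cccc[n+:2]1[O-:1].C[C:4]([OH:7])=[O:5]`, the bonds to be made are N2-O1 and H1-O7, and the bonds to be broken are O1-H1 and O1-O5. The step drawn here, read from left to right, is an oxidation of a pyridine at nitrogen to its N-oxide by a peracid. The first molecule is `CC(=O)OCc1cccc[n:2]1`, a pyridine ring of six atoms with N2 as its only heteroatom. N2 has two ring carbons as neighbours and carries no substituent of its own. One of these two carbons bears a methylene group, and that methylene group is joined through an oxygen to an acetyl group, which makes the side chain an acetate ester; the other carbon bears hydrogen. The second molecule is the peracid `C[C:4](=[O:7])[O:5][OH:1]`. Its chain starts at a methyl group on C4, and C4 has a double bond to O7 and a single bond to O5. O5 is bonded to O1, and O1 carries H1. In the product `CC(=O)OCc1cccc[n+:2]1[O-:1]`, O1 is bonded to N2 alone, with a negative formal charge on O1 and a positive formal charge on N2. H1 passes from O1 to O7. The other product is the carboxylic acid `C[C:4]([OH:7])=[O:5]`, in which C4-O7 drops to a single bond and O5-C4 rises to a double bond. Barriers are heights above the separated molecules; all barriers rest on electronic energies from B3LYP-D3(BJ)/def2-SVP; nothing was optimised in a solvent model: the gas-phase geometries are kept, and the energy in such a model is computed on them as they are. This step has a barrier of 4.4 kcal/mol in a conductor-like polarizable continuum model of acetonitrile and one of 5.9 kcal/mol in the SMD (solvation model based on density) continuum model of acetonitrile, a shift of +1.5 kcal/mol with the change of model. With 55 steps of this class counted, the shifts centre on a median of +1.4 kcal/mol, with eight of ten inside +0.9 kcal/mol to +1.7 kcal/mol; this step is one of the counted; it lies within that span. For a further step that belongs to this class, the class's rule gives that step's barrier in the SMD model of acetonitrile as the one in the conductor-like model of acetonitrile plus 1.4 kcal/mol, plus or minus 0.5 kcal/mol, the farthest that the span runs from its median; the margin speaks of the shift alone and leaves open whether either model is right. For the step at hand, 4.4 kcal/mol plus 1.4 kcal/mol gives 5.8 kcal/mol, and the calculation in the SMD model of acetonitrile has 5.9 kcal/mol, a distance of 0.1 kcal/mol, inside the margin; had nothing been added, 1.5 kcal/mol would lie between the two. On the same geometries the more reliable ωB97M-V/def2-TZVP puts this step's gas-phase barrier 12.1 kcal/mol higher than B3LYP-D3(BJ)/def2-SVP does.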